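Look at the step on the board today: `c1ccc([C:1]#[N+:7][S-:4])cc1.CS/[CH:8]=[CH:9]/C>>CS[C@@H:8]1[C:1](c2ccccc2)=[N:7][S:4][C@H:9]1C`. What would you notice at a glance, with only these structures in front of you? The forecaster reasoned that only pi bonds had to give way, and it inferred a strongly exothermic step with an early transition state.

The step drawn here, read from left to right, is a 1,3-dipolar cycloaddition of a nitrile sulfide to an alkene. Partner A is `[S-:4][N+:7]#[C:1]c1ccccc1`, which bears C1, S4 and N7, and partner B is `C/[CH:9]=[CH:8]/SC`, which bears C8 and C9.

Now read the drawing with me. C1 bears the phenyl group and is joined to N7, which is joined to S4. C8 bears the methylthio group, and C9 bears the methyl group. Two bonds form, C1-C8 and S4-C9. C8-C9 drops to a single bond, and C1-N7 drops from a triple to a double bond. The product is a five-membered ring.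

What would you make of those groups? The forecaster mistakenly reasoned that the methylthio group would make C8 the more nucleophilic end, when such a pi donor in fact makes the far carbon, C9, the more nucleophilic one. On that mistaken premise it expected C8 to pair with the electrophilic carbon C1, so C1-C8 should be the tighter contact. It reasoned that sulfur bonded over long distances, and it expected S4-C9 to stay noticeably longer than C1-C8. The forecaster concluded that both contacts should stand far from their final lengths. And the height of the barrier? The forecaster judged the nitrile sulfide a short-lived, high-energy dipole, and it thought this alkene with its sulfur donor a well-matched partner. From that pairing it inferred a figure for the barrier.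

Turn now to the calculation, and ask where the atoms sit at the saddle point. You find a single imaginary frequency of 367i cm-1, so this is a true saddle point. Take the carbon-carbon contact: the optimised structure has a C1-C8 distance of 2.25 Å at the transition state. The forecast of 2.20 Å for C1-C8 turned out 0.05 Å too short, which counts as a hit. Across the ring, the same structure has an S4-C9 distance of 2.71 Å. The forecast of 2.60 Å for S4-C9 turned out 0.11 Å too short, which counts as a hit. Where does the path end up? It arrives at a C1-C8 distance of 1.52 Å at the product end of the path, beside an S4-C9 distance of 1.86 Å.

How far have the bonds come, then? Charges are IAO charges and bond orders are Wiberg bond orders in the IAO basis, at B3LYP-D3(BJ)/def2-SVP. The saddle point carries C1-C8 with a bond order of 0.29 at the transition state and S4-C9 with a bond order of 0.26. C1-C8 stands at 29% of its change in bond order, and S4-C9 stands at 28% of its change in bond order. Elsewhere in the structure you read C1-N7 with a bond order of 2.12 and C8-C9 with a bond order of 1.60. Look at the sulfur as well: S4 has a charge of -0.11 e on S4 at the reactant end of the path, next to a charge of 0.01 e on S4 at the transition state. The structure has a synchronicity of 0.97 at the transition state, and at the transition state, C1-C8 and S4-C9 are about equally far along. Along the path the bonds change in one stage. The blind forecast that the transition state would be early holds: this is an early transition state.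

Now for the price of getting there. Unless something else is named, an energy here is an electronic energy at ωB97M-V/def2-TZVP on geometries from B3LYP-D3(BJ)/def2-SVP in the gas phase and a barrier is counted from the separated molecules. What does it cost to bend the two molecules into this geometry? The electronic distortion energy of partner A at B3LYP-D3(BJ)/def2-SVP in the gas phase, 16.3 kcal/mol, is larger than that of partner B, 11.0 kcal/mol. Against that bill stands an electronic interaction energy of -22.0 kcal/mol between the two distorted partners at the transition state at B3LYP-D3(BJ)/def2-SVP in the gas phase. The step as drawn comes with a reaction energy that comes to -51.0 kcal/mol in electronic energy between the separate, relaxed molecules of the two sides at ωB97M-V/def2-TZVP//B3LYP-D3(BJ)/def2-SVP in the gas phase.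

And how high is the barrier? In the calculation, on the geometries optimised at B3LYP-D3(BJ)/def2-SVP, the saddle point's and those of the minima on both sides, the barrier in electronic energy above the separated molecules in the gas phase comes to 5.2 kcal/mol at B3LYP-D3(BJ)/def2-SVP, 9.1 kcal/mol at B3LYP-D3(BJ)/def2-TZVP, 8.4 kcal/mol at PBE0-D3(BJ)/def2-TZVP, 9.8 kcal/mol at ωB97X-D/def2-SVP and 10.5 kcal/mol at ωB97M-V/def2-TZVP. The blind forecast of 12.0 kcal/mol for the barrier in electronic energy above the separated molecules at ωB97M-V/def2-TZVP//B3LYP-D3(BJ)/def2-SVP in the gas phase turned out 1.5 kcal/mol too high, which counts as a hit.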